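Faced with `CC(=O)C[S:1]C.[CH3:9][Br:3]>>CC(=O)C[S@@+:1](C)[CH3:9].[Br-:3]`, the forecaster reasoned that the lone pair on S1 should attack C9 from the side opposite Br3. As drawn, from left to right, this step is a bimolecular alkylation of a sulfide by an alkyl halide to a sulfonium salt. Partner A is `C[S:1]CC(C)=O`, which bears S1, and partner B is `[CH3:9][Br:3]`, which bears Br3 and C9. In partner A, S1 carries a methyl group and a methylene, and that methylene is bonded to a ketone carbonyl. Partner B is a single methyl carbon, C9, bonded to Br3. The S1-C9 bond forms and the C9-Br3 bond breaks, so Br3 leaves as bromide and S1 ends up bearing three carbons and a positive charge.

The forecaster thought the carbonyl group would pull electron density through that methylene. It argued that S1 should then be somewhat less nucleophilic than the sulfur of a simple dialkyl sulfide. That should raise the barrier by a little and should leave the character of the step unchanged. The forecaster reasoned that the strong carbon-bromine bond would have to stretch before the new sulfur-carbon bond had formed much, and it concluded that the step should be a climb on that account. The forecaster pictured sulfur as large and soft, so it expected the forming bond to be long at the transition state. It expected the breaking bond to be stretched from its resting value too. The forecaster expected the two bonds to change at a roughly even pace in bond order, and it judged the transition state central. The forecaster guessed a value for each of those two lengths and one for the enthalpy barrier from the encounter complex.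

Now for the calculation, one item at a time, beginning with the geometry around C9. The bond that breaks shows C9-Br3 measuring 1.97 Å at the reactant end of the path and then C9-Br3 measuring 2.49 Å at the transition state. The forecast of 2.48 Å for C9-Br3 came out 0.01 Å too short, which counts as a hit. The bond that forms has S1-C9 measuring 1.81 Å at the product end of the path, and the optimised geometry of the saddle region has S1-C9 measuring 2.41 Å at the transition state. The forecast of 2.35 Å for S1-C9 came out 0.06 Å too short, which counts as a hit. The three reacting atoms stand at an angle S1-C9-Br3 of 178° at the transition state. The path runs in one stage.

How far have the two bonds come at that point? For that question, bond orders are Wiberg bond orders in the IAO basis and charges are IAO charges, at B3LYP-D3(BJ)/ma-def2-SVP (with p functions on hydrogen). The computed structure carries a bond order of 0.43 for S1-C9 at the transition state and a bond order of 0.47 for C9-Br3. S1-C9 has covered 43% of the way to its product bond order, and C9-Br3 has covered 53% of the way to its product bond order. On average the two forming and breaking bonds stand at 48% of their change in bond order, and beside that figure stands a synchronicity of 0.90 at the transition state. The blind forecast that the transition state would be central holds: this is a central transition state.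

Next come the charges, atom by atom. The sulfur shows a charge of 0.08 e on S1 at the reactant end of the path and then a charge of 0.33 e on S1 at the transition state. The bromine shows a charge of -0.12 e on Br3 at the reactant end of the path and then a charge of -0.62 e on Br3 at the transition state. Between the two molecules, partner A has given up 0.36 e of charge at the transition state, and partner B has taken up 0.36 e of charge at the transition state.

That leaves the energy of the step. The level is ωB97M-V/def2-TZVP//B3LYP-D3(BJ)/ma-def2-SVP (with p functions on hydrogen) in a conductor-like polarizable continuum model of acetonitrile and the energies are given in enthalpy, unless something else is named; a barrier is counted from the complex of the two partners; the geometries were optimised in that medium too. Across the whole step the calculation has a reaction energy of -8.4 kcal/mol in enthalpy between the minima at the two ends of the path at ωB97M-V/def2-TZVP//B3LYP-D3(BJ)/ma-def2-SVP (with p functions on hydrogen) in a conductor-like polarizable continuum model of acetonitrile. The cost of reaching the transition state can be split between the two molecules. The electronic distortion energy of partner A at B3LYP-D3(BJ)/ma-def2-SVP (with p functions on hydrogen) in a conductor-like polarizable continuum model of acetonitrile, 0.8 kcal/mol, is smaller than that of partner B, 23.6 kcal/mol. The 0.8 kcal/mol of electronic energy to distort partner A, the 23.6 kcal/mol of electronic energy to distort partner B and the electronic interaction energy of -11.5 kcal/mol between them add up to the barrier of 12.9 kcal/mol in electronic energy above the separated molecules at B3LYP-D3(BJ)/ma-def2-SVP (with p functions on hydrogen) in a conductor-like polarizable continuum model of acetonitrile. The figure for the climb from the complex is a barrier in enthalpy above the complex of the two partners at ωB97M-V/def2-TZVP//B3LYP-D3(BJ)/ma-def2-SVP (with p functions on hydrogen) in a conductor-like polarizable continuum model of acetonitrile that comes to 20.6 kcal/mol. The blind forecast of 23.0 kcal/mol for the barrier in enthalpy above the complex of the two partners at ωB97M-V/def2-TZVP//B3LYP-D3(BJ)/ma-def2-SVP (with p functions on hydrogen) in a conductor-like polarizable continuum model of acetonitrile came out 2.4 kcal/mol too high.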